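Student: When someone quotes the barrier for this cycloaddition, which number do they mean?

Tutor: Let us begin with the drawn structures. The diene `[CH2:4]=[CH:8][C:9](=[CH2:6])Br` carries a bromine on C9, an inner carbon, and its two methylene ends are C4 and C6. The other molecule, `[CH2:7]=[C:5]1CCOC1=O`, is a five-membered lactone. Its ring carbon C5 sits next to the carbonyl group and bears the exocyclic methylene C7. C4-C5 forms and C6-C7 forms, so C5 becomes a spiro carbon shared by the lactone and a new six-membered ring in `O=C1OCC[C@]12CC=C(Br)CC2`.

The forecaster reasoned that the carbonyl next to the reacting alkene should speed the addition. It thought the bromine would leave the diene an ordinary partner. The quaternary centre arising at C5 was expected to push the barrier up somewhat. For the reaction energy the forecaster argued that exchanging two pi bonds for two sigma bonds should release a great deal, and it expected the lost conjugation with the carbonyl to take a little of that back.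

Before any number, the convention: barriers are counted from the separated molecules; unless something else is named they are given in electronic energy, in the gas phase, at ωB97M-V/def2-TZVP//B3LYP-D3(BJ)/def2-SVP. For the exo saddle point the calculation gives a barrier of 16.6 kcal/mol in electronic energy above the separated molecules at ωB97M-V/def2-TZVP//B3LYP-D3(BJ)/def2-SVP in the gas phase. The blind forecast of 18.0 kcal/mol for the barrier in electronic energy above the separated molecules at ωB97M-V/def2-TZVP//B3LYP-D3(BJ)/def2-SVP in the gas phase lies 1.4 kcal/mol over the calculated value and counts as a hit. On the energy of the product side, the blind forecast of -37.0 kcal/mol for the reaction energy in electronic energy between the separate, relaxed molecules of the two sides at ωB97M-V/def2-TZVP//B3LYP-D3(BJ)/def2-SVP in the gas phase lies 12.5 kcal/mol over the calculated value.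

Now change only the kind of energy. With vibrational zero points included one has a barrier of 18.4 kcal/mol in electronic energy with zero-point energy above the separated molecules at ωB97M-V/def2-TZVP//B3LYP-D3(BJ)/def2-SVP in the gas phase. The enthalpy of activation is the enthalpy of the saddle point minus the enthalpy of the starting molecules. Here it comes out as a barrier of 17.7 kcal/mol in enthalpy above the separated molecules at ωB97M-V/def2-TZVP//B3LYP-D3(BJ)/def2-SVP in the gas phase. The next kind is a barrier of 31.7 kcal/mol in free energy (harmonic, 1 atm) above the separated molecules at ωB97M-V/def2-TZVP//B3LYP-D3(BJ)/def2-SVP in the gas phase. Treating the low modes differently and changing the standard state leads to a barrier of 30.4 kcal/mol in free energy (low modes after Grimme, 1 M) above the separated molecules at ωB97M-V/def2-TZVP//B3LYP-D3(BJ)/def2-SVP in the gas phase.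

Next keep the geometries and change the level: with the saddle point and the minima on both sides kept as optimised at B3LYP-D3(BJ)/def2-SVP, the barrier in electronic energy above the separated molecules in the gas phase comes to 9.5 kcal/mol at B3LYP-D3(BJ)/def2-SVP, 13.2 kcal/mol at B3LYP-D3(BJ)/def2-TZVP, 7.7 kcal/mol at PBE0-D3(BJ)/def2-SVP and 16.6 kcal/mol at ωB97M-V/def2-TZVP. Against the geometry's own level, in electronic energy in the gas phase, the change from B3LYP-D3(BJ)/def2-SVP to B3LYP-D3(BJ)/def2-TZVP//B3LYP-D3(BJ)/def2-SVP raises the barrier, counted from the separated molecules, by 3.7 kcal/mol, and in electronic energy in the gas phase, the change from B3LYP-D3(BJ)/def2-SVP to PBE0-D3(BJ)/def2-SVP//B3LYP-D3(BJ)/def2-SVP lowers the barrier, counted from the separated molecules, by 1.8 kcal/mol.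

The medium comes at the end: going from the gas phase to the SMD (solvation model based on density) continuum model of acetonitrile at B3LYP-D3(BJ)/def2-SVP, in electronic energy, moves the barrier, counted from the separated molecules, by 0.2 kcal/mol, which counts as about the same. Likewise, going from the gas phase to the SMD (solvation model based on density) continuum model of toluene at B3LYP-D3(BJ)/def2-SVP, in electronic energy, moves the barrier, counted from the separated molecules, by 0.0 kcal/mol, which counts as about the same.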